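I start with what hangs on the atoms that have to react. In the sulfine `CC(C)/[CH:6]=[S+:4]/[O-:8]`, C6 carries an isopropyl group and one hydrogen and is double-bonded to S4, which bears the formal positive charge; O8, on that sulfur, bears the formal negative charge. The alkene `Brc1ccc([CH:1]=[CH2:9])cc1` has a para-bromophenyl group on C1 and two hydrogens on the end carbon C9. The product as drawn is `CC(C)[C@H:6]1[S:4][O:8][C@@H:1](c2ccc(Br)cc2)[CH2:9]1`, a five-membered ring of C6, S4, O8, C1 and C9, with the isopropyl group still on C6 and the bromophenyl group still on C1. To get there, C6-C9 forms and O8-C1 forms, while C6-S4 and C9-C1 each drop to a single bond.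

As drawn, from left to right, this step is a 1,3-dipolar cycloaddition of a sulfine (a thiocarbonyl oxide) to an alkene.

The saddle point and the minima on both sides were optimised at B3LYP-D3(BJ)/def2-SVP; every other level below is a single point on those geometries. At the saddle point the reacting atoms form a ring of five atoms, and the shape is endo. For someone planning this reaction, two things are open. How high is the barrier, and how far does its number differ from level to level? And how much energy separates the two sides of the step?

The level is B3LYP-D3(BJ)/def2-SVP in the gas phase and the energies are given in electronic energy, unless something else is named; a barrier is counted from the separated molecules. Take the shifts first, one level at a time. For the first single point, in electronic energy in the gas phase, the change from B3LYP-D3(BJ)/def2-SVP to B3LYP/6-31G(d)//B3LYP-D3(BJ)/def2-SVP raises the barrier, counted from the separated molecules, by 12.1 kcal/mol. For the second, in electronic energy in the gas phase, the change from B3LYP-D3(BJ)/def2-SVP to B3LYP-D3(BJ)/def2-TZVP//B3LYP-D3(BJ)/def2-SVP raises the barrier, counted from the separated molecules, by 7.9 kcal/mol. A different functional comes next, and in electronic energy in the gas phase, the change from B3LYP-D3(BJ)/def2-SVP to M06-2X/6-31G(d)//B3LYP-D3(BJ)/def2-SVP raises the barrier, counted from the separated molecules, by 4.9 kcal/mol. With another functional again, in electronic energy in the gas phase, the change from B3LYP-D3(BJ)/def2-SVP to PBE0-D3(BJ)/def2-TZVP//B3LYP-D3(BJ)/def2-SVP raises the barrier, counted from the separated molecules, by 7.0 kcal/mol. For the last level of the set, in electronic energy in the gas phase, the change from B3LYP-D3(BJ)/def2-SVP to ωB97X-D/def2-SVP//B3LYP-D3(BJ)/def2-SVP raises the barrier, counted from the separated molecules, by 5.9 kcal/mol.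

Now the barriers themselves, in the same order of levels, with the optimisation level at the head. With the saddle point and the minima on both sides kept as optimised at B3LYP-D3(BJ)/def2-SVP, the barrier in electronic energy above the separated molecules in the gas phase comes to 3.9 kcal/mol at B3LYP-D3(BJ)/def2-SVP, 16.0 kcal/mol at B3LYP/6-31G(d), 11.8 kcal/mol at B3LYP-D3(BJ)/def2-TZVP, 8.8 kcal/mol at M06-2X/6-31G(d), 10.9 kcal/mol at PBE0-D3(BJ)/def2-TZVP and 9.7 kcal/mol at ωB97X-D/def2-SVP.

Last comes the other end of the step: where does the ring product lie against the two starting molecules? For the optimisation level, the computed result is a reaction energy of -43.5 kcal/mol in electronic energy between the separate, relaxed molecules of the two sides at B3LYP-D3(BJ)/def2-SVP in the gas phase. The first single point brings a reaction energy of -32.7 kcal/mol in electronic energy between the separate, relaxed molecules of the two sides at B3LYP/6-31G(d)//B3LYP-D3(BJ)/def2-SVP in the gas phase. The second brings a reaction energy of -25.2 kcal/mol in electronic energy between the separate, relaxed molecules of the two sides at B3LYP-D3(BJ)/def2-TZVP//B3LYP-D3(BJ)/def2-SVP in the gas phase. The next functional brings a reaction energy of -52.1 kcal/mol in electronic energy between the separate, relaxed molecules of the two sides at M06-2X/6-31G(d)//B3LYP-D3(BJ)/def2-SVP in the gas phase. Another functional gives a reaction energy of -34.2 kcal/mol in electronic energy between the separate, relaxed molecules of the two sides at PBE0-D3(BJ)/def2-TZVP//B3LYP-D3(BJ)/def2-SVP in the gas phase. The closing entry is a reaction energy of -49.8 kcal/mol in electronic energy between the separate, relaxed molecules of the two sides at ωB97X-D/def2-SVP//B3LYP-D3(BJ)/def2-SVP in the gas phase.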